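Student: which bonds change when `Cc1nncnn1` meets `C=C(C)C1CC1`, and how does the reaction run from one end to the other?

Tutor: Let us begin with what the drawings show, and take the atoms one at a time. The first molecule is a six-membered ring of four nitrogen atoms and two carbon atoms, labelled `C[c:3]1[n:5][n:11][cH:2][n:10][n:6]1`. C3 carries a methyl group and sits between N5 and N6. C2 carries a hydrogen and sits between N10 and N11. The second molecule is the alkene `C[C:7](C1CC1)=[CH2:9]`. C7 carries a methyl group and a cyclopropyl group, and C9 is a methylene end.

Now compare these with the product, `C[C@:3]12[N:5]=[N:11][C@H:2]([N:10]=[N:6]1)[CH2:9][C@:7]2(C)C1CC1`. Two bonds form: C2-C9 and C3-C7. C7-C9 drops to a single bond. C3-N5, C3-N6, N10-C2 and N11-C2 drop to single bonds. N5-N11 and N6-N10 rise to double bonds.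

Here is what the forecaster reasoned from the structures. It reasoned that C2 and C9 would be the open pair, with a lone hydrogen on C2 and a methylene end at C9. It thought that C9 would be the nucleophilic end of the alkene. The forecaster argued that C3-C7 would join two centres that would both become quaternary. The forecaster expected C2-C9 to change before C3-C7. It thought that no zwitterionic intermediate would be stabilised enough to appear, so the path should run in one stage. The forecaster judged that the methyl-bearing ring would be a moderate partner, and it thought that C7 would pay a price for its groups while gaining from donation by the cyclopropyl group. From that balance it guessed a value for the barrier. The forecaster concluded that the transition state should sit at a central position between reactant and product.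

Before we walk along the path, two conventions. Throughout, barriers are counted from the complex of the two partners; unless something else is named they are given in electronic energy, in the gas phase, at B3LYP-D3(BJ)/def2-SVP. Also, the bond orders are of Wiberg's kind, in the IAO basis and the charges are IAO charges.

The thing to look at in the molecule is the pair of distances across the two forming bonds. At 2% of the stretch of the path in which the bonds change the electronic energy at B3LYP-D3(BJ)/def2-SVP in the gas phase is 7.5 kcal/mol above the complex of the two partners, with C3-C7 at 2.85 Å (bond order 0.04), C2-C9 at 2.57 Å (0.06).

Where does the transition state lie? The transition state lies at 48% of the stretch of the path in which the bonds change. The blind forecast that the transition state would be central does not hold: judged by how far the bond changes have come, the transition state is early.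

How high is that saddle point? The climb comes out as a barrier of 18.3 kcal/mol in electronic energy above the complex of the two partners at B3LYP-D3(BJ)/def2-SVP in the gas phase. Beside it stands a barrier of 21.3 kcal/mol in electronic energy above the complex of the two partners at ωB97M-V/def2-TZVP//B3LYP-D3(BJ)/def2-SVP in the gas phase. On the height: the blind forecast of 20.0 kcal/mol for the barrier in electronic energy above the complex of the two partners at B3LYP-D3(BJ)/def2-SVP in the gas phase came out 1.7 kcal/mol too high, which counts as a hit.

Do the two new bonds change together or one after the other? Follow each of them separately. C2-C9 reaches half of its change at 48% of the stretch of the path in which the bonds change, and C3-C7 reaches half of its change at 67% of that stretch. C2-C9 is further along than C3-C7 at the transition state. The blind forecast that C2-C9 would change before C3-C7 along the path holds: along the path C2-C9 changes before C3-C7. As for the shape of the path, the forecast that the path would run in one stage holds: the path runs in one stage.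

Now look at the same two distances once more, this time toward the product.

At 96% of the stretch of the path in which the bonds change the electronic energy at B3LYP-D3(BJ)/def2-SVP in the gas phase is 3.2 kcal/mol below the complex of the two partners, with C3-C7 at 1.82 Å (bond order 0.78), C2-C9 at 1.57 Å (0.93).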